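A: The forecaster's first thought was that the five-membered ring of `[H]/[N:2]=[C:5]1/[CH2:1][CH2:3][CH2:4][O:6]1` should come apart in one go. C3 and C4 leave as `C=C`. What remains, N2, C5 and C1, closes to the small ring of `O=C1CN1`.

B: Read me the bonds from the drawing.

A: C1-C3 breaks and C4-O6 breaks. N2-C1 forms. The reacting atoms make a ring of six atoms at the saddle point.

B: What did the forecaster make of the cost?

A: The forecaster reasoned that N2 would have to swing across to reach C1 on the other side of C5. It reasoned that this should demand a twisted arrangement. The forecaster argued that nothing in the molecule should ease the breaking of a plain carbon-carbon bond. On top of that it expected a small-ring lactam to be costly to make. From these points it guessed a very high barrier.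

B: And the look of the transition state?

A: The forecaster reasoned that the new ring would have to be close to made before any gain from the new carbonyl group could arrive. It expected a late saddle point for that reason. The forecaster pictured C4-O6 stretched past a normal bond length, and it pictured N2-C1 already fairly short.

B: Then the geometry. Where do the three bonds stand?

A: The calculation gives N2-C1 at 2.06 Å and C1-C3 at 2.18 Å and C4-O6 at 2.48 Å at the transition state. For reference, the ring starts with a C4-O6 distance of 1.43 Å at the reactant end of the path, and the lactam ends with an N2-C1 distance of 1.51 Å at the product end of the path.

B: How far has each bond changed? State the convention too.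

A: The convention: bond orders are Wiberg bond orders in the IAO basis and charges are IAO charges, at B3LYP-D3(BJ)/def2-SVP. By that count C4-O6 stands at 88% of its change in bond order at the transition state, and N2-C1 stands at 41% of its change in bond order. Between them, C1-C3 stands at 69% of its change in bond order.

B: And the average?

A: In the calculation the three forming and breaking bonds have made 66% of their change in bond order on average. As for the sequence, along the path C4-O6 changes before N2-C1, and the path has a single stage.

B: Does oxygen pick up charge as C4 lets go?

A: The calculation gives O6 with a charge of -0.36 e at the reactant end of the path and O6 with a charge of -0.50 e at the transition state.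

B: Now the energy. From where is it counted?

A: A word on that: unless something else is named, an energy here is an electronic energy at ωB97M-V/def2-TZVP on geometries from B3LYP-D3(BJ)/def2-SVP in the gas phase, and a barrier is counted from the minimum at the reactant end of the path. The calculation gives a barrier of 92.6 kcal/mol in electronic energy above the minimum at the reactant end of the path at ωB97M-V/def2-TZVP//B3LYP-D3(BJ)/def2-SVP in the gas phase.

B: Do the other functionals tell it differently?

A: According to the calculation, on this one geometry the barrier in electronic energy above the minimum at the reactant end of the path in the gas phase comes to 87.3 kcal/mol at B3LYP-D3(BJ)/def2-SVP, 93.4 kcal/mol at M06-2X/def2-TZVP and 92.6 kcal/mol at ωB97M-V/def2-TZVP.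

B: And the far side of the path?

A: The calculation gives a reaction energy of 56.2 kcal/mol in electronic energy between the minima at the two ends of the path at ωB97M-V/def2-TZVP//B3LYP-D3(BJ)/def2-SVP in the gas phase.

B: Go through the guesses. The height?

A: On the height, the blind forecast of 65.0 kcal/mol for the barrier in electronic energy above the minimum at the reactant end of the path at ωB97M-V/def2-TZVP//B3LYP-D3(BJ)/def2-SVP in the gas phase came out 27.6 kcal/mol too low.

B: The place of the saddle point?

A: There the blind forecast that the transition state would be late holds: the saddle point is late.

B: The new bond to nitrogen?

A: On that distance, the blind forecast of 2.00 Å for N2-C1 at the transition state came out 0.06 Å too short, which counts as a hit.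

B: And the bond to oxygen?

A: On that one, the forecast of 2.10 Å for C4-O6 came out 0.38 Å too short.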